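Before any number is trusted, what do the drawn structures say? The diene partner `N#C[c:8]1[cH:5][cH:2]o[cH:6]1` is a ring of five atoms with one oxygen. C2 and C6 are the two carbons bonded to that oxygen, and each carries a hydrogen. C8, next to C6, bears the cyano group; C5, next to C2, bears a hydrogen only. The other partner `O=[N+]([O-])[CH:1]=[CH2:9]` is an alkene: C1 carries the nitro group, and C9 is the methylene end.

What has to happen to reach `N#C[C:8]1=[CH:5][C@H:2]2O[C@@H:6]1[CH2:9][C@H:1]2[N+](=O)[O-]`? C2-C1 forms and C6-C9 forms, so the carbon with the nitro group ends up bonded to the ring carbon away from the cyano group, while the methylene end is joined to C6, beside C8. C2-C5 drops to a single bond, C8-C6 drops to a single bond, and C1-C9 drops to a single bond. C5-C8 rises to a double bond, with the cyano group still on C8. The oxygen stays bonded to C2 and C6 and becomes a bridge in the bicyclic product. At the saddle point the reacting atoms form a ring of six atoms, and the approach is endo.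

Where do the geometries come from? The saddle point and the minima on both sides were optimised at B3LYP-D3(BJ)/def2-SVP in the gas phase; each further level is a single point on those structures. A sceptic also has to know what kind of energy is meant and from where it is counted: energies are given in electronic energy at B3LYP-D3(BJ)/def2-SVP in the gas phase, unless something else is named, and a barrier is counted from the separated molecules.

How firmly does the barrier of this one step hang on the level named beside it? What does a change of basis set alone do, and what does a change to another level do?

Take the basis set to begin with, keeping the rest of the level's name. In electronic energy in the gas phase, the change from B3LYP-D3(BJ)/def2-SVP to B3LYP-D3(BJ)/6-31G(d)//B3LYP-D3(BJ)/def2-SVP moves the barrier, counted from the separated molecules, by 1.0 kcal/mol, which counts as about the same.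

Next, what happens with the basis set kept and the other part of the name exchanged? In electronic energy in the gas phase, the change from B3LYP-D3(BJ)/def2-SVP to PBE0-D3(BJ)/def2-SVP//B3LYP-D3(BJ)/def2-SVP lowers the barrier, counted from the separated molecules, by 3.4 kcal/mol.

Then the level that differs in both parts of its name. In electronic energy in the gas phase, the change from B3LYP-D3(BJ)/def2-SVP to ωB97X-D/6-311+G(d,p)//B3LYP-D3(BJ)/def2-SVP raises the barrier, counted from the separated molecules, by 4.3 kcal/mol.

Shifts are only differences, and a careful reader wants the heights they connect. In the same order of levels, the barrier in electronic energy above the separated molecules in the gas phase, always with the saddle point and the minima on both sides as optimised at B3LYP-D3(BJ)/def2-SVP, comes to 12.3 kcal/mol at B3LYP-D3(BJ)/def2-SVP, 11.3 kcal/mol at B3LYP-D3(BJ)/6-31G(d), 8.9 kcal/mol at PBE0-D3(BJ)/def2-SVP and 16.6 kcal/mol at ωB97X-D/6-311+G(d,p).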